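How high is the barrier when the joined rings in these drawings swing past each other? Begin with the drawings and leave the energies for later. Here is `C(CO)NCc1cnc(cc1)C(=O)Nc1[c:4](C#N)[c:2](-[c:6]2[cH:8]ccc3[c:5]2[n:3]cn3C)[cH:1]cc1`, case A. And here is `c1ncn(c1CN(c1[cH:10][c:14]([c:13](cc1)[C:12]#N)-[c:11]1[cH:16]ccc2[c:15]1cccc2)C)C`, case B. The neural network potential OrbMol v2 yielded both energies and geometries. Each molecule carries a benzene ring with a cyano group on it, and a single bond, C6-C2 in case A and C14-C11 in case B, ties that ring to a fused ring system. The step, each time, is a rotation about the bond between two aromatic rings, through the flat form. What differs at the axis is the fused partner. In case A a benzene ring shares an edge with a five-membered ring holding two nitrogens, and N3 is bonded to C5. In case B a benzene ring shares an edge with a second benzene ring, and C15 sits at the junction of those carbon rings. Now read the ring atoms beside each axis, the ones that meet during the passage. Take case A first. Around C6-C2 of case A, C5 belongs to a fused ring, C8 bears a hydrogen, C4 bears a cyano group and C1 bears a hydrogen. Going through the plane brings C5 of case A past C1 and C8 past C4. The twist of one ring against the other of case A reads 0° in the transition structure, against about 50° in the first minimum and about 50° in the second minimum. On the edge where C5 of case A faces C1, the closest contact at the transition state is N3···H1 at 2.04 Å. Walk around the second axis in the same way. Of the four atoms beside the axis of case B, C15 belongs to a fused ring, C16 bears a hydrogen, C13 bears a cyano group and C10 bears a hydrogen. At the saddle point C13 of case B faces C16 and C10 faces C15. In the first minimum the twist about C14-C11 of case B is about 60°, at the saddle point 10°, in the second minimum about 65°. Where C13 of case B passes C16, C12···H16 closes to 2.09 Å in the transition state. Now turn to the numbers. Numbers mean gas-phase electronic energy, counted from the first minimum. The answer to the question is a climb of 6.0 kcal/mol to the saddle point for case A, and alongside it stands an 18.5 kcal/mol barrier for case B. Each barrier comes from one starting conformer only. The end minus the start of case A is 0.0 kcal/mol, too little to call one the lower. The potential approximates ωB97M-V with def2-TZVPD. The end of case B lies at 0.1 kcal/mol against the start, which counts as level. A single way over the top was found in each molecule, and more may exist. Now set the two climbs side by side. Case B has the higher barrier, 12.5 kcal/mol above that of case A. Keep the whole drawings in view as you read that gap: case A carries an amide arm ending in a pyridine ring with an amino alcohol chain, and case B carries an amine arm bearing a methylated imidazole ring. These molecules differ in more than the groups next to the axis.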